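`C1C[C:5]([CH:7]=[CH2:6])=[CH:9]C1.COC[CH:1]=[S:2]`

The ring in which the bonds change has six atoms: C9, C5, C7 and C6 of the diene `C1C[C:5]([CH:7]=[CH2:6])=[CH:9]C1`, and C1 and S2 of the dienophile `COC[CH:1]=[S:2]`. The two ends of the diene differ as drawn. C6 is a methylene end that carries hydrogens and is bonded to C7, while C9 is a member of the five-membered ring. The dienophile also has two different ends: C1 bears the methoxymethyl group, and S2 bears nothing further.

Two orientations are open. In one, drawn as `C1C[C:5]([CH:7]=[CH2:6])=[CH:9]C1.COC[CH:1]=[S:2]>>COC[C@@H:1]1[C@@H:9]2CCC[C:5]2=[CH:7][CH2:6][S:2]1`, C9-C1 and C6-S2 form. In the other, drawn as `C1C[C:5]([CH:7]=[CH2:6])=[CH:9]C1.COC[CH:1]=[S:2]>>COC[C@H:1]1[CH2:6][CH:7]=[C:5]2CCC[C@H:9]2[S:2]1`, C6-C1 and C9-S2 form. The paths are named by the end of the diene that takes sulfur, and each orientation has an endo and an exo path. With sulfur on C6, the endo path ends in `COC[C@H:1]1[S:2][CH2:6][CH:7]=[C:5]2CCC[C@H:9]21` and the exo path in `COC[C@H:1]1[S:2][CH2:6][CH:7]=[C:5]2CCC[C@@H:9]21`. With sulfur on C9, the endo path ends in `COC[C@H:1]1[CH2:6][CH:7]=[C:5]2CCC[C@H:9]2[S:2]1` and the exo path in `COC[C@H:1]1[CH2:6][CH:7]=[C:5]2CCC[C@@H:9]2[S:2]1`. The drawn structures read alike in one respect across the four: C5-C7 rises to a double bond, C9-C5 drops to a single bond, C7-C6 drops to a single bond and C1-S2 drops to a single bond.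

Three questions stand open. How far have the new bonds come at each transition state? What barrier does each path have? And what separates the four transition states from one another?

By bond order is meant the Wiberg bond order in the IAO basis, at B3LYP-D3(BJ)/def2-SVP. Take the endo path with sulfur on C6. There C9-C1 has made 33% of its change in bond order at the transition state of the endo sulfur at less-substituted end path, and C6-S2 has made 29% of its change in bond order. Its exo partner has the same two new bonds: C9-C1 has made 31% of its change in bond order at the transition state of the exo sulfur at less-substituted end path, and C6-S2 has made 31% of its change in bond order. Now turn to the orientation with sulfur on C9, beginning with its endo path, where C6-C1 has made 28% of its change in bond order at the transition state of the endo sulfur at more-substituted end path, and C9-S2 has made 22% of its change in bond order. In the exo path of that orientation, C6-C1 has made 30% of its change in bond order at the transition state of the exo sulfur at more-substituted end path, and C9-S2 has made 26% of its change in bond order.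

The heights of these four saddle points come next. Here the level is ωB97M-V/def2-TZVP//B3LYP-D3(BJ)/def2-SVP in the gas phase, energies are told in electronic energy and a barrier is measured from the separated molecules, save where something else is named. In rising order of the barrier in electronic energy above the separated molecules at ωB97M-V/def2-TZVP//B3LYP-D3(BJ)/def2-SVP in the gas phase: the endo sulfur at more-substituted end path, 6.1 kcal/mol; the endo sulfur at less-substituted end path, 7.3 kcal/mol, and the exo sulfur at more-substituted end path, 7.4 kcal/mol, and the exo sulfur at less-substituted end path, 8.1 kcal/mol, about the same.

Consider the two endo paths side by side. The endo sulfur at more-substituted end path is favoured over the endo sulfur at less-substituted end path, of the paths computed. In numbers, the barrier in electronic energy above the separated molecules at ωB97M-V/def2-TZVP//B3LYP-D3(BJ)/def2-SVP in the gas phase of the endo sulfur at less-substituted end path lies 1.2 kcal/mol above that of the endo sulfur at more-substituted end path. Within the orientation with sulfur on C9, the barrier in electronic energy above the separated molecules at ωB97M-V/def2-TZVP//B3LYP-D3(BJ)/def2-SVP in the gas phase of the exo sulfur at more-substituted end path lies 1.3 kcal/mol above that of the endo sulfur at more-substituted end path. Across the two orientations, the barrier in electronic energy above the separated molecules at ωB97M-V/def2-TZVP//B3LYP-D3(BJ)/def2-SVP in the gas phase of the endo sulfur at more-substituted end path lies 2.0 kcal/mol below that of the exo sulfur at less-substituted end path. The four paths span a range of 2.0 kcal/mol between the lowest and the highest value of the barrier in electronic energy above the separated molecules at ωB97M-V/def2-TZVP//B3LYP-D3(BJ)/def2-SVP in the gas phase in the series.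

What, then, sets the transition states apart? One question concerns their place on the path, and here the transition state is early in all four paths. A second concerns the balance between the two new bonds. For the two exo paths, at the transition state of the exo sulfur at less-substituted end path, C6-S2 and C9-C1 are about equally far along, and C6-C1 and C9-S2 are about equally far along at the transition state of the exo sulfur at more-substituted end path. The endo paths show a synchronicity of 0.94 at the transition state of the endo sulfur at less-substituted end path and a synchronicity of 0.88 at the transition state of the endo sulfur at more-substituted end path. The exo paths show a synchronicity of 1.00 at the transition state of the exo sulfur at less-substituted end path and a synchronicity of 0.93 at the transition state of the exo sulfur at more-substituted end path.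

A third question concerns the average progress of the new bonds. For the endo pair, on average the two forming bonds stand at 31% of their change in bond order at the transition state of the endo sulfur at less-substituted end path, and on average the two forming bonds stand at 25% of their change in bond order at the transition state of the endo sulfur at more-substituted end path. For the exo pair, on average the two forming bonds stand at 31% of their change in bond order at the transition state of the exo sulfur at less-substituted end path, and on average the two forming bonds stand at 28% of their change in bond order at the transition state of the exo sulfur at more-substituted end path.

What of the products? The two paths with sulfur on C6 come to a reaction energy of -43.1 kcal/mol in electronic energy between the separate, relaxed molecules of the two sides at ωB97M-V/def2-TZVP//B3LYP-D3(BJ)/def2-SVP in the gas phase on the endo sulfur at less-substituted end path and a reaction energy of -44.1 kcal/mol in electronic energy between the separate, relaxed molecules of the two sides at ωB97M-V/def2-TZVP//B3LYP-D3(BJ)/def2-SVP in the gas phase on the exo sulfur at less-substituted end path. The two paths with sulfur on C9 come to a reaction energy of -44.4 kcal/mol in electronic energy between the separate, relaxed molecules of the two sides at ωB97M-V/def2-TZVP//B3LYP-D3(BJ)/def2-SVP in the gas phase on the endo sulfur at more-substituted end path and a reaction energy of -44.4 kcal/mol in electronic energy between the separate, relaxed molecules of the two sides at ωB97M-V/def2-TZVP//B3LYP-D3(BJ)/def2-SVP in the gas phase on the exo sulfur at more-substituted end path.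

The reader may also set the barriers beside those of the method that supplied the geometries. The endo pair shows a -0.7 kcal/mol barrier in electronic energy above the separated molecules at B3LYP-D3(BJ)/def2-SVP in the gas phase on the endo sulfur at more-substituted end path and a -0.1 kcal/mol barrier in electronic energy above the separated molecules at B3LYP-D3(BJ)/def2-SVP in the gas phase on the endo sulfur at less-substituted end path. The exo pair shows a 0.5 kcal/mol barrier in electronic energy above the separated molecules at B3LYP-D3(BJ)/def2-SVP in the gas phase on the exo sulfur at more-substituted end path and a 1.3 kcal/mol barrier in electronic energy above the separated molecules at B3LYP-D3(BJ)/def2-SVP in the gas phase on the exo sulfur at less-substituted end path.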